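In `Cl[C:4](=[CH2:9])[CH:3]=[O:7].C1CO[CH:8]=[CH:2]C1>>Cl[C:4]1=[CH:3][O:7][C@H:2]2CCCO[C@H:8]2[CH2:9]1`, a chlorine atom sits on C4, the carbon that is double-bonded to the terminal methylene carbon C9 and single-bonded to the aldehyde carbon C3, and C3 carries O7 by a double bond.

The step drawn here, read from left to right, is a hetero-Diels-Alder reaction of a heterodiene with an alkene.

The heterodiene is `[CH2:9]=[C:4](Cl)[CH:3]=[O:7]`: its four-atom chain C9, C4, C3, O7 holds the double bonds C9-C4 and C3-O7, linked by the single bond C4-C3. The alkene is `[CH:2]1=[CH:8]OCCC1`, a six-membered ring with one oxygen atom. Its double bond C8-C2 has that ring oxygen on C8 and a ring methylene group on C2, and each of these two carbons bears one hydrogen. Two bonds form: C9-C8 joins the methylene end of the heterodiene to the oxygen-bearing alkene carbon, and O7-C2 joins the aldehyde oxygen to the other alkene carbon. C3-O7, C9-C4 and C8-C2 each drop to a single bond, and C4-C3 rises to a double bond. In the product `Cl[C:4]1=[CH:3][O:7][C@H:2]2CCCO[C@H:8]2[CH2:9]1`, a new six-membered ring containing O7 shares C8-C2 with the original ring; C2 and C8 are stereocentres, each bound to one oxygen atom, and the chlorine stands on the double bond C4-C3.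

In this class two molecules meet at the saddle point; its barriers here are measured from the separated molecules, at B3LYP-D3(BJ)/def2-SVP, gas phase, on that level's own geometries and harmonic frequencies. No vibration is ever at rest; what all of them keep at absolute zero is the zero-point energy, and its change enters the barrier. A correction of +1.5 kcal/mol leads from this step's barrier of 20.3 kcal/mol in electronic energy to 21.8 kcal/mol with zero-point energy. +1.7 kcal/mol is the median correction over 153 of the class's steps, and +1.4 kcal/mol to +2.0 kcal/mol holds four in five of them; the step told here lies inside that range. With only the electronic barrier of a further step in hand: add 1.7 kcal/mol, keep 0.3 kcal/mol as margin; at least four of five counted steps lay inside. Here: 20.3 kcal/mol plus 1.7 kcal/mol makes 22.0 kcal/mol, against 21.8 kcal/mol computed: 0.2 kcal/mol apart, inside the margin. On the same geometries the more reliable ωB97M-V/def2-TZVP gives this step an electronic barrier of 27.5 kcal/mol.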